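Look first at what sits on the reacting atoms. In `c1coc(/[CH:4]=[CH:6]/[CH:8]=[CH2:3])c1` the chain C4, C6, C8, C3 carries a furan ring on C4, while C3 is a bare methylene end. In `O=C[CH:9]=[CH2:2]` the aldehyde group stands on C9, and C2 is again a methylene end. Which bonds must change? C3-C9 forms and C4-C2 forms, so a cyclohexene closes. C8-C6 rises to a double bond, while C4-C6, C8-C3 and C9-C2 drop to single bonds. The result is `O=C[C@H]1CC=C[C@@H](c2ccco2)C1`, and the reacting atoms form a ring of six atoms at an endo saddle point.

How high would you place the climb from the drawings alone? The forecaster reasoned that the furyl group feeds electron density into the diene, and it reasoned that the aldehyde group makes the alkene ready to accept it. The forecaster judged that joining furyl-bearing C4 to unsubstituted C2 should be the electronically poorer way round, which should cost something. An uncatalysed barrier of the usual size for such a pair was expected. For the reaction energy, the forecaster argued that two sigma bonds replacing two pi bonds should release much energy, though it thought that the lost conjugation between furan and diene would take some back.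

Now a convention is needed: energies are given in electronic energy at ωB97M-V/def2-TZVP//B3LYP-D3(BJ)/def2-SVP in the gas phase, unless something else is named, and a barrier is counted from the separated molecules. For this saddle point the calculation gives a barrier of 18.1 kcal/mol in electronic energy above the separated molecules at ωB97M-V/def2-TZVP//B3LYP-D3(BJ)/def2-SVP in the gas phase. On the height of the climb, the blind forecast of 20.5 kcal/mol for the barrier in electronic energy above the separated molecules at ωB97M-V/def2-TZVP//B3LYP-D3(BJ)/def2-SVP in the gas phase came out 2.4 kcal/mol too high. The blind forecast of -35.0 kcal/mol for the reaction energy in electronic energy between the separate, relaxed molecules of the two sides at ωB97M-V/def2-TZVP//B3LYP-D3(BJ)/def2-SVP in the gas phase came out 6.7 kcal/mol too high.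

What does the same saddle point give elsewhere? Side by side, with the saddle point and the minima on both sides kept as optimised at B3LYP-D3(BJ)/def2-SVP, the barrier in electronic energy above the separated molecules in the gas phase comes to 12.6 kcal/mol at B3LYP-D3(BJ)/def2-SVP, 12.4 kcal/mol at B3LYP-D3(BJ)/6-31G(d), 16.6 kcal/mol at B3LYP-D3(BJ)/def2-TZVP, 17.6 kcal/mol at M06-2X/def2-TZVP and 18.1 kcal/mol at ωB97M-V/def2-TZVP. Now take each against the geometry's own level. As for the other small basis, going from B3LYP-D3(BJ)/def2-SVP to B3LYP-D3(BJ)/6-31G(d)//B3LYP-D3(BJ)/def2-SVP, in electronic energy in the gas phase, moves the barrier, counted from the separated molecules, by 0.2 kcal/mol, which counts as about the same. With the functional kept, going from B3LYP-D3(BJ)/def2-SVP to B3LYP-D3(BJ)/def2-TZVP//B3LYP-D3(BJ)/def2-SVP, in electronic energy in the gas phase, raises the barrier, counted from the separated molecules, by 4.0 kcal/mol. And finally, going from B3LYP-D3(BJ)/def2-SVP to M06-2X/def2-TZVP//B3LYP-D3(BJ)/def2-SVP, in electronic energy in the gas phase, raises the barrier, counted from the separated molecules, by 5.0 kcal/mol.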